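The reactant `[H]/N=C\[CH:1]([NH2:6])[C:4]1(C)[CH2:9][CH2:7]1` has its reacting atoms on two neighbouring carbons. C1 carries a hydrogen, an amino group through N6, and an imine group, and its remaining bond goes to C4. C4 is a member of a three-membered ring and carries a methyl group; the other two ring members are the methylene carbons C7 and C9, which are bonded to each other. H6 is one of the two hydrogens on N6.

As drawn, the reaction is `[H]/N=C\[CH:1]([NH2:6])[C:4]1(C)[CH2:9][CH2:7]1>>[H]/N=C\[CH:1]=[N:6]/[H].C[C:4]([CH3:9])=[CH2:7]`.

Comparing the two sides, C9-H6 forms, while H6-N6 breaks, C4-C1 breaks and C9-C7 breaks. C1-N6 rises to a double bond, and C4-C7 rises to a double bond. The imine group on C1 is in none of these changes. The three-membered ring is gone on the right-hand side, and one molecule has become two: `[H]/N=C\[CH:1]=[N:6]/[H]`, with its two imine groups, and `[CH2:7]=[C:4](C)[CH3:9]`, in which C9 is now a methyl group and C7 the methylene end of the double bond. The atoms N6, C1, C4, C7, C9 and H6 make up the ring of six atoms at the transition state.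

Throughout, barriers are counted from the minimum at the reactant end of the path; unless something else is named they are given in electronic energy, in the gas phase, at B3LYP-D3(BJ)/def2-SVP. The bond orders are of Wiberg's kind, in the IAO basis.

Look at H6, C9 and C4: 26% into the stretch of the path in which the bonds change, the electronic energy at B3LYP-D3(BJ)/def2-SVP in the gas phase stands at 57.3 kcal/mol above the minimum at the reactant end of the path; C9-H6 is 1.84 Å long (bond order 0.08), H6-N6 is 1.04 Å long (0.84), C4-C1 is 1.66 Å long (0.85), C9-C7 is 2.15 Å long (0.79).

Where does the transition state lie on the passage of H6 from N6 to C9? The transition state comes at 51% of the stretch of the path in which the bonds change. Judged by how far the bond changes have come at the transition state, 52% on average (under 40% early, over 60% late), the transition state is central; the per cent of the stretch says where it lies on the way, which is another measure. For this passage of H6, the calculation gives a barrier in electronic energy above the minimum at the reactant end of the path at B3LYP-D3(BJ)/def2-SVP in the gas phase that comes to 80.2 kcal/mol. Beside it stands a barrier in electronic energy above the minimum at the reactant end of the path at ωB97M-V/def2-TZVP//B3LYP-D3(BJ)/def2-SVP in the gas phase that comes to 90.3 kcal/mol. The path runs in one stage.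

Do the two carbon-carbon bonds C4-C1 and C9-C7 change together or one after the other? Along the path C4-C1 lags behind C9-C7. In the computed path, C9-C7 is half changed at 46% of the stretch of the path in which the bonds change, and C4-C1 is half changed at 63% of that stretch.

Look again at C4 and C9: 98% into the stretch of the path in which the bonds change, the electronic energy at B3LYP-D3(BJ)/def2-SVP in the gas phase stands at 43.8 kcal/mol above the minimum at the reactant end of the path; C9-H6 is 1.09 Å long (bond order 0.91), H6-N6 is 1.94 Å long (0.04), C4-C1 is 2.18 Å long (0.15), C9-C7 is 2.38 Å long (0.02). The point at 98% of that stretch is not the path's end: its energy stands 33.3 kcal/mol above the minimum at the product end of the path. The computed path has a reaction energy of 10.5 kcal/mol in electronic energy between the minima at the two ends of the path at B3LYP-D3(BJ)/def2-SVP in the gas phase.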